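`C=CC[N+:2](=[CH2:8])[O-:5].O=C/[CH:3]=[CH:6]/C(F)(F)F`

The forecaster judged at first sight that a nitrone with only an allyl group on nitrogen should be small and a good nucleophile at C8, mistaking that carbon for the nucleophilic end, which in a nitrone is the oxygen. What was it looking at? The step as drawn is `C=CC[N+:2](=[CH2:8])[O-:5].O=C/[CH:3]=[CH:6]/C(F)(F)F>>C=CC[N:2]1[CH2:8][C@H:6](C(F)(F)F)[C@@H:3](C=O)[O:5]1`. The step drawn here, read from left to right, is a 1,3-dipolar cycloaddition of a nitrone to an alkene. Partner A is `C=CC[N+:2](=[CH2:8])[O-:5]`, which bears N2, O5 and C8, and partner B is `O=C/[CH:3]=[CH:6]/C(F)(F)F`, which bears C3 and C6.

Turning to the alkene, the forecaster reasoned that the aldehyde on C3 and the trifluoromethyl group on C6 should both drain electron density from the double bond. The forecaster argued that the aldehyde should polarize that bond and make C6 the electrophilic site. The forecaster concluded that C8 should attach at C6, so that C8-C6 would lead and O5-C3 would trail, with the carbon-carbon distance the shorter of the two. A small nitrone and a strongly activated alkene should give a barrier lower than that of a simple alkene, the forecaster reasoned. The forecaster also reasoned that a strongly charge-driven interaction should place the transition state early on the path, with both new bonds still long.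

All of that is inference from a drawing, so each item needs its own test. Where do the two new bonds stand at the saddle point? The optimised structure has C8-C6 at 2.02 Å at the transition state. The forecast of 2.15 Å for C8-C6 is 0.13 Å longer than the calculated value and counts as a hit. What about the carbon-oxygen side? The same structure has O5-C3 at 2.26 Å. The forecast of 2.40 Å for O5-C3 is 0.14 Å longer than the calculated value and counts as a hit. A distance means something only beside its end point, and what is that end point? The finished ring has C8-C6 at 1.55 Å at the product end of the path and O5-C3 at 1.44 Å.

Lengths alone leave open how much of each bond exists, so a second measure is needed. By bond order is meant the Wiberg bond order in the IAO basis, by charge the IAO charge, at B3LYP-D3(BJ)/def2-SVP. The saddle point carries a C8-C6 bond order of 0.48 at the transition state and an O5-C3 bond order of 0.29. What of the bonds already present in the two molecules? Here the calculation finds a C8-N2 bond order of 1.31, a C6-C3 bond order of 1.40 and an N2-O5 bond order of 1.28. Does anything interrupt the path between its two ends? The path runs in one stage. How far has the ring closure come at the top? C8-C6 has covered 48% of the way to its product bond order at the transition state, and O5-C3 has covered 28% of the way to its product bond order. The two forming bonds have made 38% of their change in bond order on average. The structure also carries a synchronicity of 0.73 at the transition state. The blind forecast that the transition state would be early holds: the saddle point is early.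

That leaves the energy, and the sceptic's next question is what reaching the saddle point costs each partner. Here the level is ωB97M-V/def2-TZVP//B3LYP-D3(BJ)/def2-SVP in the gas phase, energies are told in enthalpy and a barrier is measured from the separated molecules, save where something else is named. The electronic distortion energy of partner B at B3LYP-D3(BJ)/def2-SVP in the gas phase, 11.8 kcal/mol, is smaller than that of partner A, 13.2 kcal/mol. Against that cost stands an electronic interaction energy of -30.1 kcal/mol between the two distorted partners at the transition state at B3LYP-D3(BJ)/def2-SVP in the gas phase. Which pair of frontier orbitals lies closer? The gap from the HOMO of partner B to the LUMO of partner A at B3LYP-D3(BJ)/def2-SVP, 7.1 eV, is larger than the gap from the HOMO of partner A to the LUMO of partner B at B3LYP-D3(BJ)/def2-SVP, 3.3 eV. The orbitals of the closer pair are the HOMO of partner A at -6.1 eV at B3LYP-D3(BJ)/def2-SVP and the LUMO of partner B at -2.8 eV at B3LYP-D3(BJ)/def2-SVP. What does the whole step deliver? Its balance stands at a -34.1 kcal/mol reaction energy between the separate, relaxed molecules of the two sides, in enthalpy at ωB97M-V/def2-TZVP//B3LYP-D3(BJ)/def2-SVP in the gas phase. One question remains, and it is how high the climb to the saddle point is. The calculation gives a barrier of 4.3 kcal/mol above the separated molecules, in enthalpy at ωB97M-V/def2-TZVP//B3LYP-D3(BJ)/def2-SVP in the gas phase. The blind forecast of 10.0 kcal/mol for the barrier in enthalpy above the separated molecules at ωB97M-V/def2-TZVP//B3LYP-D3(BJ)/def2-SVP in the gas phase lies 5.7 kcal/mol over the calculated value.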